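Bonds to track in `N#Cc1ccc[c:9]([S@+:4]([CH2-:1])[CH2:5][CH3:6])c1>>N#Cc1ccc[c:9]([S:4][CH3:1])c1.[CH2:5]=[CH2:6]`: H6-C1 forms, while H6-C6 and C5-S4 break. The step drawn here, read from left to right, is an alpha',beta elimination of a free sulfonium ylide over five centres, the ylide carbon taking the beta hydrogen, giving an alkene and a sulfide.

Left side, one molecule, `[CH2-:1][S@+:4]([CH2:5][CH3:6])[c:9]1cccc(C#N)c1`. S4 carries the formal plus charge and a stereo mark, and C1, the methylene carbon, carries the formal minus charge. That makes C1 the ylide carbon. The ethyl group on S4 is C5 and C6: C5 is the methylene carbon bonded to S4, and C6 is the methyl carbon, with H6 as one of its three hydrogens. The aryl ring is attached at C9, and its cyano group stands meta to C9.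

Right side, two molecules. The first is `[CH3:1][S:4][c:9]1cccc(C#N)c1`, the sulfide: C1 has taken H6 and is now a methyl carbon, S4 is formally neutral, and the stereo mark at S4 is gone. The second is `[CH2:5]=[CH2:6]`, ethene, built from C5 and C6. C5-C6 rises to a double bond, and each of the two carbons ends as a methylene end. Both molecules on this side are neutral as drawn. The five centres, read along the chain, are C1, S4, C5, C6 and H6.

For both reaction energies the reactant side's energy is taken off the product side's: a difference between the separate, relaxed molecules of the two sides; energies, geometries and harmonic frequencies alike come from B3LYP-D3(BJ)/def2-SVP, gas phase; in this class one molecule becomes two; 298.15 K, every species an ideal gas at 1 atm; the entropy term means minus the temperature times the entropy of the product side less that of the reactant side, so lost entropy shows as a plus. This step has an electronic reaction energy of -30.2 kcal/mol; in free energy it stands at -42.1 kcal/mol: a correction of -11.9 kcal/mol. -10.9 kcal/mol is the entropy term by itself: splitting one molecule into two trades vibration for translation and rotation; zero-point energy and thermal enthalpy make up the other -1.0 kcal/mol of the correction. Across all classes, over 8,900 computed steps in which one molecule becomes two (none larger than 27 non-hydrogen atoms), the median correction is -15.2 kcal/mol, four in five from -17.1 kcal/mol to -13.4 kcal/mol; for a step whose class is not counted, that gives the rule by the count of molecules: electronic reaction energy less 15.2 kcal/mol, margin 1.9 kcal/mol. The margin is too narrow for some kinds of splitting, though, which take off about 18 kcal/mol. The 62 steps counted for this class have their median correction at -13.0 kcal/mol, and four in five of the corrections lie between -13.9 kcal/mol and -12.0 kcal/mol; this step lies over that range. For a further step of the class: take 13.0 kcal/mol off its electronic reaction energy to obtain the one in free energy; margin 1.0 kcal/mol, that range's farthest reach from its median, which covers at least four in five of the counted steps; neither margin says how accurate a reaction energy is at this level: each measures the spread of the correction. Here the rule by the count of molecules yields -45.4 kcal/mol and the calculation -42.1 kcal/mol: a gap of 3.3 kcal/mol, outside that rule's margin of 1.9 kcal/mol. Worked with the class's median, -30.2 kcal/mol less 13.0 kcal/mol comes to -43.2 kcal/mol, which lies 1.1 kcal/mol from the computed -42.1 kcal/mol, outside the class's margin of 1.0 kcal/mol; here the class's rule comes nearer.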